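In `FC(F)(F)[C:4]#[N+:9][O-:3].CC(=O)[N:1]=[C:6]=O>>CC(=O)[n:1]1[c:4](C(F)(F)F)[n:9][o:3][c:6]1=O`, two bonds have to be made, C4-N1 and O3-C6, and no link between two atoms vanishes from the drawing. N1-C6 drops to a single bond. C4-N9 is drawn triple on the left and double on the right. The trifluoromethyl group stays on C4, and the acetyl group stays on N1. The drawn product holds a five-membered ring of N1, C4, N9, O3 and C6. As drawn, from left to right, this step is a 1,3-dipolar cycloaddition of a nitrile oxide to an isocyanate.

What has to be known before anyone quotes a barrier for this step? How high does the saddle point stand, and from what zero is it counted? Which kind of energy is being quoted, and does the answer move when the kind changes? Where does the step end?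

Every number needs a convention, and here the level is ωB97M-V/def2-TZVP//B3LYP-D3(BJ)/def2-SVP in the gas phase, energies are told in electronic energy and a barrier is measured from the separated molecules, save where something else is named. The saddle point of this step carries a 21.8 kcal/mol barrier at ωB97M-V/def2-TZVP//B3LYP-D3(BJ)/def2-SVP in the gas phase, in electronic energy, above the separated molecules.

Electronic energy leaves the vibrations out, and a sceptic asks what they do to the figure. Zero-point energy is the vibrational energy that a molecule keeps even at absolute zero. Counted in, it gives a 22.2 kcal/mol barrier at ωB97M-V/def2-TZVP//B3LYP-D3(BJ)/def2-SVP in the gas phase, in electronic energy with zero-point energy, above the separated molecules. Enthalpy is the next term to ask about, and the saddle point then shows a 21.8 kcal/mol barrier at ωB97M-V/def2-TZVP//B3LYP-D3(BJ)/def2-SVP in the gas phase, in enthalpy, above the separated molecules.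

What happens once free energy is the quantity quoted? The harmonic treatment brings a 35.8 kcal/mol barrier at ωB97M-V/def2-TZVP//B3LYP-D3(BJ)/def2-SVP in the gas phase, in free energy (harmonic, 1 atm), above the separated molecules. As a check on that step, the barrier, counted from the separated molecules, rises by 14.0 kcal/mol when free energy (harmonic, 1 atm) takes the place of electronic energy at B3LYP-D3(BJ)/def2-SVP in the gas phase.

The harmonic treatment of low modes is itself a choice, so it has to be tested. The treatment after Grimme yields a 36.0 kcal/mol barrier at ωB97M-V/def2-TZVP//B3LYP-D3(BJ)/def2-SVP in the gas phase, in free energy (low modes after Grimme, 1 atm), above the separated molecules.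

The standard state is the last setting to test. With harmonic modes, the change of state gives a 33.9 kcal/mol barrier at ωB97M-V/def2-TZVP//B3LYP-D3(BJ)/def2-SVP in the gas phase, in free energy (harmonic, 1 M), above the separated molecules. With the low modes after Grimme, it gives a 34.1 kcal/mol barrier at ωB97M-V/def2-TZVP//B3LYP-D3(BJ)/def2-SVP in the gas phase, in free energy (low modes after Grimme, 1 M), above the separated molecules.

Where does the step lead, once the ring is closed? The step has a -44.8 kcal/mol reaction energy at B3LYP-D3(BJ)/def2-SVP in the gas phase, in electronic energy, between the minima at the two ends of the path. The path shows a -52.4 kcal/mol reaction energy at ωB97M-V/def2-TZVP//B3LYP-D3(BJ)/def2-SVP in the gas phase, in electronic energy, between the minima at the two ends of the path.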